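What has to happen to the bonds in `C[S@:7](=[O:9])[S:3][CH2:2]c1ccccc1Cl>>C[S:7][OH:9].Clc1ccccc1[CH:2]=[S:3]`, and what does the calculation give for its barrier?

H2-O9 has to be made, and H2-C2 and S3-S7 have to be broken. As drawn, from left to right, this step is a syn elimination of a thiosulfinate over five centres, giving a thiocarbonyl compound and a sulfenic acid. Look at the reactant, `C[S@:7](=[O:9])[S:3][CH2:2]c1ccccc1Cl`. S7 is a stereocentre as drawn, and it carries a methyl group, the doubly bonded O9 and S3. S3 links S7 to C2, a benzylic carbon that bears H2, another hydrogen and a benzene ring with chlorine on the ring carbon next to the one attached to C2. H2 passes from C2 to O9, and the sulfur-sulfur link between S3 and S7 is lost in the same step. At the saddle point, the reacting atoms H2, C2, S3, S7 and O9 form a ring of five atoms. Two molecules leave this step. In `[S:3]=[CH:2]c1ccccc1Cl`, C2-S3 rises to a double bond, which makes S3 a terminal sulfur. In `C[S:7][OH:9]`, S7-O9 drops to a single bond, and O9 now bears the former H2.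

Both barriers are electronic energies in the gas phase, counted from the reactant at its lowest located minimum, on geometries from B3LYP-D3(BJ)/def2-SVP. The barrier of this step: 14.5 kcal/mol at B3LYP/def2-SVP; 15.8 kcal/mol at B3LYP-D3(BJ)/def2-SVP; the move, +1.3 kcal/mol. In its class, 96 steps computed alike, the same change comes to +0.7 kcal/mol in the median and to between +0.1 kcal/mol and +1.9 kcal/mol in eight of ten: this step lies inside that span. A median move of +0.7 kcal/mol is less than the scatter around it: the allowance counts for more than the median; for a next step computed alike expect the barrier at B3LYP-D3(BJ)/def2-SVP within 1.2 kcal/mol of its barrier at B3LYP/def2-SVP plus the class's median: eight of ten or more of the steps counted came within the allowance. Before anything is added, this step's two barriers stand 1.3 kcal/mol apart; the sum with the median, 15.2 kcal/mol, is 0.6 kcal/mol off, within the allowance. This step belongs to the 96 steps counted. The def2-SVP basis is too small for the bonds of oxidised sulfur. B3LYP-D3(BJ)/def2-SVP puts this step's barrier too low: on the same geometries ωB97M-V/def2-TZVP gives 26.5 kcal/mol.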